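The azide `C[Si](C)(C)[N:9]=[N+:4]=[N-:7]` carries a trimethylsilyl group on N9, the azide `N#CC[N:9]=[N+:4]=[N-:7]` carries a cyanomethyl group on that same atom, and the alkyne `[CH:6]#[C:8]CC(=O)OC` is common to both. In the trimethylsilyl member, silicon is bonded directly to N9. In the cyanomethyl member, a methylene carbon is bonded to N9, and the cyano group stands on that carbon. The alkyne has hydrogen on C6 and, on C8, the methylene that links it to the ester group. The reaction as drawn for the trimethylsilyl member is `C[Si](C)(C)[N:9]=[N+:4]=[N-:7].COC(=O)C[C:8]#[CH:6]>>COC(=O)C[c:8]1[n:7][n:4][n:9]([Si](C)(C)C)[cH:6]1`. Two bonds form, N9-C6 and N7-C8, and they close a five-membered ring in which N4 stands between N9 and N7 and gains no new bond. The group that varies therefore sits on an atom that gains a bond, and it stays on N9 in the product, next to C6.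

The forecaster reasoned that the cyanomethyl group would pull density off N9 through its saturated carbon. It reasoned that this pull would weaken the delocalization of the lone pair along the three nitrogens. A dipole damped in this way should bend more easily toward the geometry of the transition state. The cyano group was thought to be small and too distant from N9 to add any cost. The trimethylsilyl group was expected to push density onto N9 and to make the azide stiffer to bend. Its three methyl groups should reach toward C6 and its hydrogen and add a penalty as N9-C6 forms. The forecaster concluded that the cyanomethyl azide would have the lower barrier.

Here the level is ωB97M-V/def2-TZVP//B3LYP-D3(BJ)/def2-SVP in the gas phase, energies are told in electronic energy and a barrier is measured from the separated molecules, save where something else is named. The blind forecast that the cyanomethyl member would have the lower barrier holds: the barrier in electronic energy above the separated molecules at ωB97M-V/def2-TZVP//B3LYP-D3(BJ)/def2-SVP in the gas phase for the cyanomethyl member, 19.1 kcal/mol, is lower than that for the trimethylsilyl member, 21.7 kcal/mol. On the size of the difference, the blind forecast of 1.5 kcal/mol for the gap by which the cyanomethyl member would lie below the other, both barriers taken in electronic energy above the separated molecules at ωB97M-V/def2-TZVP//B3LYP-D3(BJ)/def2-SVP in the gas phase, came out 1.1 kcal/mol too small, which counts as a hit. In the calculation, the barrier in electronic energy above the separated molecules at ωB97M-V/def2-TZVP//B3LYP-D3(BJ)/def2-SVP in the gas phase of the trimethylsilyl member lies 2.6 kcal/mol above that of the cyanomethyl member.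

For the transition states, charges are IAO charges and bond orders are Wiberg bond orders in the IAO basis, at B3LYP-D3(BJ)/def2-SVP. The varied group stands on N9, and the bond to ask about next is N9-C6. N9-C6 at the transition state of the cyanomethyl member, 2.21 Å, is longer than that bond at the transition state of the trimethylsilyl member, 2.14 Å. The other forming bond is N7-C8, and the two alkyne carbons belong with it: the two members are about the same in the N7-C8 distance, the charge on C6 and the charge on C8, all at the transition state.

Each member can also be read alone. N9-C6 at the transition state of the cyanomethyl member, 2.21 Å, and N7-C8, 2.20 Å, are about the same, and at the transition state of the cyanomethyl member, N9-C6 and N7-C8 are about equally far along. N7-C8 at the transition state of the trimethylsilyl member, 2.19 Å, is longer than N9-C6, 2.14 Å, and N9-C6 and N7-C8 are about equally far along at the transition state of the trimethylsilyl member. As for the place of the saddle point on the path, the transition state is early in both members.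

The next question is where the step ends. The reaction energy in electronic energy between the separate, relaxed molecules of the two sides at ωB97M-V/def2-TZVP//B3LYP-D3(BJ)/def2-SVP in the gas phase for the trimethylsilyl member, -70.4 kcal/mol, is higher than that for the cyanomethyl member, -76.7 kcal/mol.

The charges on the two terminal nitrogens of the azide remain to be set side by side. On the atom that bears the varied group, the charge on N9 at the transition state of the cyanomethyl member, -0.21 e, is more positive than that at the transition state of the trimethylsilyl member, -0.43 e. At the other terminal nitrogen, the charge on N7 at the transition state of the cyanomethyl member, -0.14 e, is more positive than that at the transition state of the trimethylsilyl member, -0.20 e.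

Does the charge on N7 at the transition state go along with the barrier here?

In this pair the lower barrier in electronic energy above the separated molecules at ωB97M-V/def2-TZVP//B3LYP-D3(BJ)/def2-SVP in the gas phase goes with the less negative charge on N7 at the transition state.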